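Which bonds have to be made and broken between the labelled atoms in `C[C@@:7]1(c2ccccc2)[CH:6]=[CH:1][CH2:4][S:2]1(=O)=O>>C/[C:7](c1ccccc1)=[CH:6]/[CH:1]=[CH2:4].O=[S:2]=O`?

The step drawn here, read from left to right, is a cheletropic loss of sulfur dioxide from a 3-sulfolene to a diene.

C7-S2 and C4-S2 break, and no two atoms that stand unbonded on the left are joined on the right. The reactant `C[C@@:7]1(c2ccccc2)[CH:6]=[CH:1][CH2:4][S:2]1(=O)=O` is a five-membered ring of four carbons and one sulfur, and that sulfur carries two oxygens. S2 is the ring member that leaves, with both its oxygens, as the small product `O=S=O`. The drawn double bond of the ring lies between C6 and C1, and C6-C1 drops to a single bond. C7-C6 rises to a double bond, and C1-C4 rises to a double bond. The other product, the diene `[CH2:4]=[CH:1]/[CH:6]=[C:7](/C)c1ccccc1`, is an open chain that runs C7, C6, C1, C4. C4 is a methylene carbon in the ring and the methylene end of the diene. C7, the other carbon that loses its bond to sulfur, carries a methyl group and a phenyl group and is a stereocentre as drawn in the reactant. In the diene as drawn, the methyl group on C7 stands trans to C1 across the new double bond, and the phenyl group stands cis to C1.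

Energies, geometries and harmonic frequencies alike come from B3LYP-D3(BJ)/def2-SVP, gas phase; both reaction energies are differences between the separate, relaxed molecules of the two sides, product side less reactant side; the class is one in which one molecule becomes two; free energies are for ideal gases at 298.15 K, each species at 1 atm. This step's reaction energy: 6.8 kcal/mol in electronic energy, -10.5 kcal/mol in free energy; the correction is -17.3 kcal/mol. By itself the entropy term is -15.0 kcal/mol: each of the two products has translation and rotation of its own, where the one reactant had a single share; beside the entropy term stands -2.3 kcal/mol of zero-point energy and thermal enthalpy. Leaving the class aside and counting all 8,144 computed steps in which one molecule becomes two, none larger than 24 non-hydrogen atoms, around a median of -15.1 kcal/mol, four in five of the corrections lie from -17.1 kcal/mol to -13.3 kcal/mol; so a step of no known class is estimated by its electronic reaction energy less 15.1 kcal/mol, with 2.0 kcal/mol as the margin. The margin is too narrow for some kinds of splitting, though, which take off about 18 kcal/mol. Among 493 counted steps of this class the median correction is -16.5 kcal/mol; -17.4 kcal/mol to -15.9 kcal/mol holds four in five; this step's own correction lies inside that range. On a further step of the class the estimate of the reaction energy in free energy is its electronic reaction energy less 16.5 kcal/mol, give or take 0.9 kcal/mol, as far as that range reaches from the median; such a margin covers the correction alone and says nothing of how accurate either reaction energy is. Here the rule by the count of molecules yields -8.3 kcal/mol and the calculation -10.5 kcal/mol: a gap of 2.2 kcal/mol, outside that rule's margin of 2.0 kcal/mol. The class's rule on this step: 6.8 kcal/mol less 16.5 kcal/mol gives -9.7 kcal/mol, 0.8 kcal/mol from the computed -10.5 kcal/mol, inside the class's margin of 0.9 kcal/mol; the nearer estimate is the class's. B3LYP-D3(BJ)/def2-SVP puts this step's electronic reaction energy too low: on the same geometries ωB97M-V/def2-TZVP gives +14.1 kcal/mol.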